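Which groups sit on the reacting atoms of `COC(=O)c1ccc([C:3]([O:8][CH2:9][CH:7]=[CH2:1])=[CH2:5])cc1>>COC(=O)c1ccc([C:3](=[O:8])[CH2:5][CH2:1][CH:7]=[CH2:9])cc1`? C3 carries three things: the benzene ring, O8 and, by a double bond, the methylene end C5. The benzene ring holds a methyl ester group para to C3. O8 is an ether oxygen that links C3 to C9, a methylene carbon. C9 is bonded to C7, which bears one hydrogen, and C7 is joined by a double bond to the methylene end C1. The reactant is thus an allyl vinyl ether with an aryl group on the inner vinyl carbon.

Which atoms can meet? The chain from C5 through C3, O8, C9 and C7 to C1 has six atoms in a row, with a double bond at each end. Its two ends, C5 and C1, each bear two hydrogens.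

What has to change to reach the product? C1-C5 forms and O8-C9 breaks. C3-O8 rises to a double bond, and C3-C5 drops to a single bond. C3 is a ketone carbon in the product. At the other end of the chain, C7-C9 rises to a double bond and C1-C7 drops to a single bond. The product has the benzene ring on one side of C3 and on the other a chain of C5, C1, C7 and C9, ending in a terminal double bond. The ester group and the benzene ring keep their bonds as drawn.

What shape do the reacting atoms take at the saddle point? In the optimised structure they form a ring of six atoms, in the shape of a boat.

How high is the barrier to this step?

No structure was relaxed in a solvent: each number there rests on single points at the gas-phase geometries and is set against the gas phase; energies are electronic, at B3LYP-D3(BJ)/def2-SVP, the barrier counted from the minimum at the reactant end of the path; 0.5 kcal/mol or less counts as about the same. The calculation gives the step a barrier of 27.7 kcal/mol in the gas phase. With the conductor-like model, acetonitrile lowers the barrier by 1.5 kcal/mol; toluene lowers it by 0.8 kcal/mol. With SMD, acetonitrile lowers the barrier by 1.5 kcal/mol; toluene lowers it by 0.9 kcal/mol. Which of the two continuum models is used, the conductor-like one or SMD, moves the barrier by no more than 0.5 kcal/mol for either solvent.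

The charges are IAO charges. The labelled atoms are C1, C3, C5, C7, C9 and O8, the chain of the allyl vinyl ether as drawn, and at them C1-C5 forms, O8-C9 breaks, C3-O8 rises to a double bond, C7-C9 rises to a double bond, C3-C5 drops to a single bond and C1-C7 drops to a single bond. The labelled atoms bear 0.13 e more charge, whatever its sign, at the transition state than at the reactant end of the path. Take 100 steps computed alike whose labelled atoms bear over 0.10 e more charge, signs aside, at the transition state: acetonitrile in the conductor-like model lowers the barrier in 73 of them, leaves it about the same in 20 and raises it in 7; this step is among the 73 with the lower barrier; in SMD acetonitrile lowers this step's barrier.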